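The cyclopentyl member: `C1CCC(CC[S@@H+:8][SiH2-:4])C1>>C1CCC(CC[S:8][SiH3:4])C1`

The 4-fluorophenyl member: `Fc1ccc(CC[S@@H+:8][SiH2-:4])cc1>>Fc1ccc(CC[S:8][SiH3:4])cc1`

As drawn, from left to right, either reaction is a shift of a hydrogen from sulfur to silicon in the Lewis adduct of a silylene with a single thiol molecule, the second half of the insertion into the S-H bond, computed in the gas phase.

The single change between the two structures is the ring at the far end of the carbon chain: a saturated five-membered ring in the cyclopentyl member, a benzene ring in the 4-fluorophenyl member, with fluorine on the ring carbon opposite the one that bears the chain. The rest of the drawing is identical. In each reactant, a chain of two methylene carbons links that ring to S8. S8 has three bonds, to the chain, to H8 and to Si4, and carries a formal positive charge. Si4 has two hydrogens besides its bond to S8 and carries a formal negative charge. In both reactions Si4-H8 forms and S8-H8 breaks, in the same step. The changed group stands on neither of these atoms nor next to one: both methylene carbons lie between it and S8, and Si4 lies one bond beyond S8. Each product is a neutral sulfide. Its S8 has two bonds, one to the chain and one to Si4, and its Si4 bears three hydrogens, the former H8 among them.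

Both kinds of energy rest on the geometries computed at B3LYP-D3(BJ)/def2-SVP, and the harmonic frequencies are computed there too; gaps of 1.0 kcal/mol or less are left uncalled; for either member a barrier is the height above the reactant at its lowest located minimum; the barriers are given at B3LYP-D3(BJ)/def2-SVP, in the gas phase, all of them; a free energy here means 298.15 K and an ideal gas at 1 atm for every molecule.

In electronic energy the barrier is 15.4 kcal/mol for the cyclopentyl member and 17.5 kcal/mol for the 4-fluorophenyl member; the gap is 2.1 kcal/mol, and the lower barrier is the cyclopentyl member's.

In free energy, the cyclopentyl member has a barrier of 13.7 kcal/mol and the 4-fluorophenyl member one of 14.8 kcal/mol: the cyclopentyl member has the lower barrier, by 1.1 kcal/mol.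

The change from electronic energy to free energy moves the cyclopentyl member's barrier by -1.7 kcal/mol and the 4-fluorophenyl member's by -2.7 kcal/mol; taken as the 4-fluorophenyl member's barrier less the cyclopentyl member's, the gap is +2.1 kcal/mol in electronic energy and +1.1 kcal/mol in free energy, a move of 1.0 kcal/mol.

With 123 pairs of 117 reactions of this class counted, by size, the median move is 2.3 kcal/mol for a barrier and 0.4 kcal/mol for a gap, and eight gaps of ten move by 0.9 kcal/mol or less; 50 of the pairs have a gap that is called in electronic energy: in free energy the order is kept in 41 of these, turned round in none and too close to call in 9; this pair is among those counted.

When a further pair of the class is taken up, the estimate of the gap in free energy is the gap in electronic energy, to within 0.9 kcal/mol in eight cases of ten; a barrier by itself moves by 2.3 kcal/mol in the median, at least twice as far as a gap (0.4 kcal/mol); the 0.9 kcal/mol comes from the spread of the gaps' moves and says nothing of the error of the harmonic treatment.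

This pair's gap moves by 1.0 kcal/mol, beyond the allowance of 0.9 kcal/mol; the order of the two holds, with the cyclopentyl member the lower in electronic energy as in free energy.

How often such an estimate holds was counted on some computed cases of the class; for further cases it may hold less often.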